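Which groups sit on the reacting atoms? The reaction as drawn is `COC(=O)[CH2:5][C:3]1([Se@@:7](C)=[O:9])CCCC1>>COC(=O)[CH:5]=[C:3]1CCCC1.C[Se:7][OH:9]`. The step drawn here, read from left to right, is a selenoxide syn elimination.

What does the reactant carry? The reactant `COC(=O)[CH2:5][C:3]1([Se@@:7](C)=[O:9])CCCC1` is a single molecule, and its ring holds five carbon atoms. C3 is the ring carbon that bears two groups outside the ring: the selenium atom Se7 and the methylene carbon C5. Se7 bears a methyl group and is double-bonded to the oxygen O9. C5 bears the methyl ester group and two hydrogens, one of them H5.

Which bonds change? H5-C5 breaks and H5-O9 forms, which passes H5 from carbon to oxygen. C3-Se7 breaks in the same step. C5-C3 rises to a double bond, and Se7-O9 drops to a single bond.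

What is new in the products? Two molecules come out. In `COC(=O)[CH:5]=[C:3]1CCCC1` the ring carbon C3 has its double bond to C5, which now bears the ester group and one hydrogen. In `C[Se:7][OH:9]` Se7 bears the methyl group and O9, and O9 bears the former H5.

The geometries come from B3LYP-D3(BJ)/def2-SVP; the barriers, electronic energies in the gas phase, count from the reactant at its lowest located minimum. This step's barrier reads 19.4 kcal/mol at M06-2X/def2-TZVP and 20.3 kcal/mol at ωB97M-V/def2-TZVP, a move by +0.9 kcal/mol. Computed alike, 151 steps of its class show a median move of +0.7 kcal/mol; the middle eight tenths reach from +0.4 kcal/mol to +1.1 kcal/mol: this step lies inside that span. What carries over to a next step computed alike is the barrier at M06-2X/def2-TZVP plus the class's median, with an allowance of 0.4 kcal/mol, as an estimate of the barrier at ωB97M-V/def2-TZVP: in eight of ten cases or more a counted step stayed within the allowance. With nothing added this step's barriers at M06-2X/def2-TZVP and at ωB97M-V/def2-TZVP lie 0.9 kcal/mol apart; the sum with the median, 20.1 kcal/mol, is 0.2 kcal/mol off, within the allowance. This step belongs to the 151 steps counted.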